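I start with what is drawn. The diene is `CC[C:9]1=[CH:3][CH:2]=[CH:5]C1`. It is a ring of five carbons. C9 carries the ethyl group and is double-bonded to C3. C3 is joined to C2, and C2 is double-bonded to C5. A methylene carbon links C5 back to C9. So C9 and C5 are the two ends of the diene, and only C9 has a substituent. The dienophile is `O=C/[CH:8]=[CH:4]/Cl`. C8 carries the aldehyde group, C4 carries the chlorine, and C8 is double-bonded to C4.

Now the fork. Each path forms two new carbon-carbon bonds, and the reacting atoms form a ring of six atoms. On the two meta paths, C9-C4 forms and C5-C8 forms. On the two ortho paths, C9-C8 forms and C5-C4 forms. All four share the remaining changes: C3-C2 rises to a double bond, while C9-C3, C2-C5 and C4-C8 each drop to a single bond. Regiochemistry gives two choices and orientation gives two more, endo or exo, so I count four products. The exo meta path ends at `CC[C@]12C=C[C@H](C1)[C@H](C=O)[C@H]2Cl` and the endo meta path at `CC[C@]12C=C[C@H](C1)[C@@H](C=O)[C@@H]2Cl`. The exo ortho path ends at `CC[C@@]12C=C[C@@H](C1)[C@H](Cl)[C@H]2C=O` and the endo ortho path at `CC[C@@]12C=C[C@@H](C1)[C@@H](Cl)[C@@H]2C=O`.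

Before any energy, I take up a blind forecast made from these structures. The forecaster reasoned that the aldehyde would polarize the dienophile and make C4 the more electrophilic end. It reasoned that the ethyl group would push density along the diene and make C5 the more nucleophilic end. The forecaster judged that C5 should pair with C4 and C9 with C8. The meta pairing would then be the mismatched one. The forecaster expected that an endo approach would bring the carbonyl of the aldehyde within reach of C2 and C3 and add stabilization there. It thought that an exo approach would lose this. The forecaster judged that orientation would count for more than regiochemistry. It expected that the barriers would rise from endo ortho through endo meta and exo ortho to exo meta.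

The level is ωB97M-V/def2-TZVP//B3LYP-D3(BJ)/def2-SVP in the gas phase and the energies are given in electronic energy, unless something else is named; a barrier is counted from the separated molecules. On the ranking of the four: the blind forecast that the barriers would rise in the order the endo ortho path, the endo meta path, the exo ortho path and the exo meta path holds as far as the calculation tells them apart: in rising order of the barrier in electronic energy above the separated molecules at ωB97M-V/def2-TZVP//B3LYP-D3(BJ)/def2-SVP in the gas phase: the endo ortho path, 12.0 kcal/mol; the exo meta path, 13.2 kcal/mol, and the exo ortho path, 13.4 kcal/mol, and the endo meta path, 13.8 kcal/mol, about the same.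

Now I walk each path to its saddle point, reading the same things every time: the two forming bonds, then the energies. Bond orders are Wiberg bond orders in the IAO basis, at B3LYP-D3(BJ)/def2-SVP.

I begin with exo meta. C9-C4 has made 44% of its change in bond order at the transition state of the exo meta path, and C5-C8 has made 30% of its change in bond order. The two forming bonds have made 37% of their change in bond order on average. This route has a barrier of 6.5 kcal/mol in electronic energy above the separated molecules at B3LYP-D3(BJ)/def2-SVP in the gas phase on the exo meta path. Its overall step comes to a reaction energy of -31.1 kcal/mol in electronic energy between the separate, relaxed molecules of the two sides at ωB97M-V/def2-TZVP//B3LYP-D3(BJ)/def2-SVP in the gas phase on the exo meta path.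

Next is endo meta. C9-C4 has made 46% of its change in bond order at the transition state of the endo meta path, and C5-C8 has made 31% of its change in bond order. The two forming bonds have made 39% of their change in bond order on average. This route has a barrier of 7.2 kcal/mol in electronic energy above the separated molecules at B3LYP-D3(BJ)/def2-SVP in the gas phase on the endo meta path. Its overall step comes to a reaction energy of -30.7 kcal/mol in electronic energy between the separate, relaxed molecules of the two sides at ωB97M-V/def2-TZVP//B3LYP-D3(BJ)/def2-SVP in the gas phase on the endo meta path.

I turn to the ortho pair, starting with exo. C9-C8 has made 23% of its change in bond order at the transition state of the exo ortho path, and C5-C4 has made 48% of its change in bond order. The two forming bonds have made 35% of their change in bond order on average. I write that down plainly: at the transition state of the exo ortho path, C9-C8 is less advanced than C5-C4. This route has a barrier of 6.4 kcal/mol in electronic energy above the separated molecules at B3LYP-D3(BJ)/def2-SVP in the gas phase on the exo ortho path. Its overall step comes to a reaction energy of -30.0 kcal/mol in electronic energy between the separate, relaxed molecules of the two sides at ωB97M-V/def2-TZVP//B3LYP-D3(BJ)/def2-SVP in the gas phase on the exo ortho path.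

Endo ortho remains. C9-C8 has made 19% of its change in bond order at the transition state of the endo ortho path, and C5-C4 has made 51% of its change in bond order. The two forming bonds have made 35% of their change in bond order on average. Again I write it down: C5-C4 is further along than C9-C8 at the transition state of the endo ortho path. This route has a barrier of 5.5 kcal/mol in electronic energy above the separated molecules at B3LYP-D3(BJ)/def2-SVP in the gas phase on the endo ortho path. Its overall step comes to a reaction energy of -30.4 kcal/mol in electronic energy between the separate, relaxed molecules of the two sides at ωB97M-V/def2-TZVP//B3LYP-D3(BJ)/def2-SVP in the gas phase on the endo ortho path.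

Time for the verdict. The endo ortho path is favoured over the exo meta path, of the paths computed, and the barrier in electronic energy above the separated molecules at ωB97M-V/def2-TZVP//B3LYP-D3(BJ)/def2-SVP in the gas phase of the endo ortho path lies 1.2 kcal/mol below that of the exo meta path. I add the remaining two gaps. The barrier in electronic energy above the separated molecules at ωB97M-V/def2-TZVP//B3LYP-D3(BJ)/def2-SVP in the gas phase of the endo ortho path lies 1.4 kcal/mol below that of the exo ortho path. The barrier in electronic energy above the separated molecules at ωB97M-V/def2-TZVP//B3LYP-D3(BJ)/def2-SVP in the gas phase of the endo ortho path lies 1.8 kcal/mol below that of the endo meta path. Across the series I record a range of 1.8 kcal/mol between the lowest and the highest value of the barrier in electronic energy above the separated molecules at ωB97M-V/def2-TZVP//B3LYP-D3(BJ)/def2-SVP in the gas phase in the series.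

What sets the four saddle points apart? I compare how evenly the two forming bonds have moved on each path. In rising order of the synchronicity at the transition state: the endo ortho path, 0.54; the exo ortho path, 0.65; the endo meta path, 0.80, and the exo meta path, 0.80, about the same. One last check, on the place along the path: the transition state is early in all four paths.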